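`CC(C)(C)[C:8]1=[CH:7][CH2:5][CH2:9]1>>CC(C)(C)[C:8]([CH:7]=[CH2:5])=[CH2:9]`

`CO[C:8]1=[CH:7][CH2:5][CH2:9]1>>CO[C:8]([CH:7]=[CH2:5])=[CH2:9]`

The two reactions drawn here belong to one class: read from left to right, each is an electrocyclic ring opening of a cyclobutene.

The single change between the two structures is the group on C8: a tert-butyl group in the tert-butyl member, and in the methoxy member a methoxy group, bound through its oxygen. Everything else in the two reactants is drawn alike. Each is a cyclobutene whose four ring carbons run C8, C7, C5, C9, with the ring double bond between C8 and C7 and methylene groups at C5 and C9. In both reactions C5-C9 breaks, and no new bond forms between separate atoms. C5-C7 rises to a double bond, C8-C9 rises to a double bond, and C7-C8 drops to a single bond. The varied group sits on C8, which is bonded to C9, one end of the breaking bond; C8 itself is no end of that bond. Each product is an open-chain conjugated diene, with methylene ends at C5 and C9 and the group on C8.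

The numbers compared are electronic energies at B3LYP-D3(BJ)/def2-SVP; both media use one set of geometries, optimised in the gas phase; which barrier is the lower is said only for gaps over 1.0 kcal/mol; both members' barriers are counted from the reactant at its lowest located minimum.

The barriers in the gas phase are 36.9 kcal/mol for the tert-butyl member and 38.4 kcal/mol for the methoxy member; the tert-butyl member's is the lower by 1.5 kcal/mol.

The tert-butyl member comes to a barrier of 36.8 kcal/mol in a conductor-like polarizable continuum model of toluene, the methoxy member to one of 38.2 kcal/mol: the tert-butyl member has the lower barrier, by 1.4 kcal/mol.

Going from the gas phase to the conductor-like model of toluene, the barrier of the tert-butyl member moves by -0.1 kcal/mol, that of the methoxy member by -0.2 kcal/mol: the gap (the methoxy member's barrier less the tert-butyl member's) goes from +1.5 kcal/mol to +1.4 kcal/mol and so moves by 0.1 kcal/mol.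

For the 177 pairs counted in this class, which 120 reactions make up, a barrier's move has a median size of 0.1 kcal/mol, a gap's move one of 0.1 kcal/mol, and eight of ten gaps move by no more than 0.2 kcal/mol; counted over the 110 pairs whose gap is called in the gas phase: the same order in the conductor-like model of toluene in 108, the other order in none, too close to call in 2; this pair is one of those counted.

If a further pair of this class is in question, carry the gap over from the gas phase to the conductor-like model of toluene unchanged and allow 0.2 kcal/mol, which covers eight cases of ten; the barriers themselves move no further in this class: 0.1 kcal/mol in the median against 0.1 kcal/mol; these numbers leave aside how near the continuum model comes to the truth.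

Here the gap moves by 0.1 kcal/mol, which is within the allowance of 0.2 kcal/mol; the order of the two holds, with the tert-butyl member the lower in the gas phase as in the conductor-like model of toluene.

How often such an estimate holds was counted on some computed cases of the class; for further cases it may hold less often.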